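`COC(=O)[C:5]1=[C:9](OC(C)C)[CH2:2][S:7](=O)(=O)[CH2:4]1`

On the ring as drawn, C5 carries the ester group, a methyl ester, and C9 right next to it carries the isopropoxy group, joined through its oxygen. These two carbons share the one carbon-carbon double bond of the ring. Each has a methylene neighbour in the ring: C2 sits on C9 and C4 sits on C5. Both methylene carbons are tied to S7, the sulfur of a sulfone, which bears two oxygens and nothing else. The ring has five members, four carbons and one sulfur.

The step, with its reacting atoms labelled, runs `COC(=O)[C:5]1=[C:9](OC(C)C)[CH2:2][S:7](=O)(=O)[CH2:4]1>>COC(=O)[C:5]([C:9](OC(C)C)=[CH2:2])=[CH2:4].O=[S:7]=O`. Set the two sides against each other and the bookkeeping is short. S7 leaves the carbon skeleton with both its oxygens as sulfur dioxide, `O=[S:7]=O`. C2-S7 breaks and C4-S7 breaks, so the ring is lost and the four carbons C2, C9, C5 and C4 remain as an open chain. In the same step C2-C9 rises to a double bond, C5-C4 rises to a double bond, and C9-C5 drops to a single bond. The diene `[CH2:2]=[C:9](OC(C)C)[C:5](=[CH2:4])C(=O)OC` is what remains: C2 and C4 keep their hydrogens and become its two methylene ends, with the isopropoxy group still on C9 and the ester group still on C5. Neither of those groups changes any bond of its own. How high, then, is the climb to lose sulfur dioxide from this ring?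

Each number in a solvent rests on single points at the gas-phase geometries, in electronic energy at B3LYP-D3(BJ)/def2-SVP, and is set against the gas phase; the barrier is counted from the minimum at the reactant end of the path; up to 0.5 kcal/mol counts as about the same. For this loss of sulfur dioxide the calculation finds a barrier of 19.6 kcal/mol in the gas phase. In acetonitrile the conductor-like model raises the barrier by 0.3 kcal/mol and SMD raises it by 0.4 kcal/mol: both count as about the same as in the gas phase. In toluene the conductor-like model raises the barrier by 0.3 kcal/mol and SMD raises it by 0.4 kcal/mol: both count as about the same as in the gas phase. Acetonitrile and toluene leave the barrier about where the other does, 0.0 kcal/mol apart, both in the conductor-like model. The small product holds S7 and its two oxygens, and the diene holds every carbon of the ring. Charges are IAO charges. The labelled atoms are the ring atoms C2, C4, C5, C9 and S7 as drawn: C2-S7 and C4-S7 break, C2-C9 and C5-C4 rise to double bonds, and C9-C5 drops to a single bond. Signs aside, the labelled atoms bear 0.61 e less charge at the transition state than at the reactant end of the path. Of every 100 steps computed alike whose labelled atoms bear over 0.10 e less charge, signs aside, at the transition state, acetonitrile in the conductor-like model lowers the barrier in 31, leaves it about the same in 35 and raises it in 34: this step is one of the 35 with about the same barrier; in SMD acetonitrile leaves this step's barrier about the same. B3LYP-D3(BJ)/def2-SVP puts this step's gas-phase barrier too low: on the same geometries ωB97M-V/def2-TZVP gives 33.7 kcal/mol.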